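Before any number is trusted, look at what is drawn. The reactant `C[NH:9][O:4][NH:1][C:7](N)=O` is a chain: a methyl group sits on N9, which also bears H9; N9 is bonded to O4, O4 to N1, and N1 to the carbonyl carbon C7, which carries an amino group and the carbonyl oxygen. The products are `C/[N:9]=[O+:4]\[NH-:1]` and `N[CH:7]=O`.

What has to happen to get from one to the other? N9-H9 breaks. C7-H9 forms. N1-C7 breaks. In the drawn products N9-O4 rises to a double bond, O4 carries a formal positive charge and N1 a formal negative one. H9 ends up as the hydrogen on the carbonyl carbon of the fragment that keeps the amino group.

A sceptic asks what a barrier for this step means until its conventions are fixed. For what comes next, energies are given in electronic energy at B3LYP-D3(BJ)/def2-SVP in the gas phase, unless something else is named, and a barrier is counted from the minimum at the reactant end of the path. The saddle point and the minima on both sides were optimised at B3LYP-D3(BJ)/def2-SVP; each of the other levels is a single point on those structures.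

How high is the climb, and how does the answer depend on the level that is asked? In the calculation, keeping the structures of the saddle point and of the minima on both sides as B3LYP-D3(BJ)/def2-SVP gave them, the barrier in electronic energy above the minimum at the reactant end of the path in the gas phase is 81.4 kcal/mol at B3LYP-D3(BJ)/def2-SVP, 91.8 kcal/mol at M06-2X/def2-TZVP and 89.4 kcal/mol at ωB97M-V/def2-TZVP.

And where does the path end, relative to where it started? At the geometry's own level the step comes with a reaction energy of 49.1 kcal/mol in electronic energy between the minima at the two ends of the path at B3LYP-D3(BJ)/def2-SVP in the gas phase. The next level yields a reaction energy of 57.8 kcal/mol in electronic energy between the minima at the two ends of the path at M06-2X/def2-TZVP//B3LYP-D3(BJ)/def2-SVP in the gas phase. The third level returns a reaction energy of 55.8 kcal/mol in electronic energy between the minima at the two ends of the path at ωB97M-V/def2-TZVP//B3LYP-D3(BJ)/def2-SVP in the gas phase.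

What remains to be known is the size of each difference in the barrier against the geometry's own level. For the one, set against B3LYP-D3(BJ)/def2-SVP, M06-2X/def2-TZVP//B3LYP-D3(BJ)/def2-SVP raises the barrier, counted from the minimum at the reactant end of the path, by 10.4 kcal/mol, both in electronic energy in the gas phase. For the other, set against B3LYP-D3(BJ)/def2-SVP, ωB97M-V/def2-TZVP//B3LYP-D3(BJ)/def2-SVP raises the barrier, counted from the minimum at the reactant end of the path, by 8.0 kcal/mol, both in electronic energy in the gas phase.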